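Which number is the barrier of this azide and alkene step, and how high is it?

Let us begin with the drawing, before any energy comes in. Here is the step: `C=C[N:9]=[N+:7]=[N-:4].C/[CH:1]=[CH:2]\C1OCCO1>>C=C[N:9]1[N:7]=[N:4][C@H:2](C2OCCO2)[C@@H:1]1C`. The azide carries a vinyl group on N9, and its other end is the terminal nitrogen N4, joined through N7. The alkene is cis, with a methyl group on C1 and a dioxolane ring on C2, attached through the ring's acetal carbon.

As drawn, from left to right, this step is a 1,3-dipolar cycloaddition of an azide to an alkene.

N9 bonds to C1 and N4 bonds to C2, so the two new bonds close a five-membered ring. C1-C2 drops to a single bond, and N9-N7 drops to a single bond as well.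

What might one guess from these structures alone? The forecaster judged that neither group on the alkene was strongly withdrawing or conjugating. It reasoned that such an alkene would react with an azide only sluggishly. The vinyl group on N9 should steady the azide a little and raise the barrier marginally. The step should release energy because two pi bonds would be traded for two new carbon-nitrogen sigma bonds.

Now we can turn to the calculation, and first we have to fix the convention. The setting, unless another is named: electronic energy, ωB97M-V/def2-TZVP//B3LYP-D3(BJ)/def2-SVP, the gas phase, with a barrier measured from the separated molecules. Counted this way, the calculation finds a barrier of 19.3 kcal/mol above the separated molecules, in electronic energy at ωB97M-V/def2-TZVP//B3LYP-D3(BJ)/def2-SVP in the gas phase. As for the height of this climb, the blind forecast of 22.0 kcal/mol for the barrier in electronic energy above the separated molecules at ωB97M-V/def2-TZVP//B3LYP-D3(BJ)/def2-SVP in the gas phase came out 2.7 kcal/mol too high.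

But where does the count start? Two partners can first sit together in a complex, and that minimum is a second zero. From that complex, the same saddle point has a barrier of 24.1 kcal/mol above the complex of the two partners, in electronic energy at ωB97M-V/def2-TZVP//B3LYP-D3(BJ)/def2-SVP in the gas phase.

Next comes the distance between the two zeros. Counted from the complex of the two partners the barrier in electronic energy at B3LYP-D3(BJ)/def2-SVP in the gas phase is 8.2 kcal/mol higher than counted from the separated molecules. The depth of the complex is no sharp number here: in a double-zeta basis close partners borrow each other's basis functions, and that lowers both the complex and the transition state by a few kcal/mol against the separated molecules.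

Now hold the structures fixed and change only the method. Level after level on the same structures (the saddle point and the minima on both sides, from B3LYP-D3(BJ)/def2-SVP), the barrier in electronic energy above the separated molecules in the gas phase reads 11.5 kcal/mol at B3LYP-D3(BJ)/def2-SVP, 15.6 kcal/mol at M06-2X/6-31G(d), 16.7 kcal/mol at PBE0-D3(BJ)/def2-TZVP, 16.2 kcal/mol at ωB97X-D/def2-SVP and 19.3 kcal/mol at ωB97M-V/def2-TZVP. Taking these one at a time, in electronic energy in the gas phase, the change from B3LYP-D3(BJ)/def2-SVP to M06-2X/6-31G(d)//B3LYP-D3(BJ)/def2-SVP raises the barrier, counted from the separated molecules, by 4.1 kcal/mol. Next, in electronic energy in the gas phase, the change from B3LYP-D3(BJ)/def2-SVP to PBE0-D3(BJ)/def2-TZVP//B3LYP-D3(BJ)/def2-SVP raises the barrier, counted from the separated molecules, by 5.2 kcal/mol. Finally, in electronic energy in the gas phase, the change from B3LYP-D3(BJ)/def2-SVP to ωB97X-D/def2-SVP//B3LYP-D3(BJ)/def2-SVP raises the barrier, counted from the separated molecules, by 4.7 kcal/mol.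

That leaves the question of where the step leads. The step has a reaction energy of -27.8 kcal/mol between the minima at the two ends of the path, in electronic energy at ωB97M-V/def2-TZVP//B3LYP-D3(BJ)/def2-SVP in the gas phase. The same path has a reaction energy of -23.2 kcal/mol between the minima at the two ends of the path, in electronic energy at B3LYP-D3(BJ)/def2-SVP in the gas phase. The step also has a reaction energy of -34.8 kcal/mol between the separate, relaxed molecules of the two sides, in electronic energy at ωB97M-V/def2-TZVP//B3LYP-D3(BJ)/def2-SVP in the gas phase. The blind forecast of -26.0 kcal/mol for the reaction energy in electronic energy between the separate, relaxed molecules of the two sides at ωB97M-V/def2-TZVP//B3LYP-D3(BJ)/def2-SVP in the gas phase came out 8.8 kcal/mol too high.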